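How far apart are the two reacting carbons at the saddle point when the trifluoromethyl radical adds to this substrate, and how high does the barrier lie?

Start with the drawing: `[C@]12([C@H](CC[C@H]2CC([C:3]1=[CH2:6])=O)C(=O)CC=C)O.F[C:5](F)F>>C(C([C@H]1CC[C@@H]2[C@@]1(O)[C:3]([CH2:6][C:5](F)(F)F)C(C2)=O)=O)C=C`. In the substrate, C6 is a methylene carbon joined by a double bond to the ring carbon C3. C3 carries the ketone carbonyl on one side. On its other side sits the ring carbon that bears the hydroxyl group. C5 is the radical carbon with its three fluorines. In kind, the step is an attack of a carbon radical on the methylene carbon of an alkene that bears a carbonyl group. One bond forms, C6-C5, and C3-C6 drops to a single bond. In the product C3 is the radical carbon.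

What might one have said before any calculation? The forecaster reasoned that this electrophilic radical would be highly reactive. It reasoned that the ketone would make the alkene electron-poor and raise the barrier a little. It expected the large driving force to outweigh that. Weak contacts between the two partners should add a little more to the barrier. The forecaster judged that the transition state should be early, with a long forming bond.

Now look at the transition state itself. The optimised structure has C6-C5 of length 2.49 Å at the saddle. On the forming bond, the guess of 2.40 Å for C6-C5 turned out 0.09 Å too short. Set side by side, the three pictures of the alkene bond show C3-C6 at 1.32 Å in the path's first minimum, a C3-C6 distance of 1.33 Å in the transition structure and a C3-C6 distance of 1.49 Å at the path's product end.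

So how high is the barrier? Here the zero is the two partners' complex, in gas-phase electronic energy. OrbMol v2 (a neural network potential) produced the structures and energies. This step has a 1.3 kcal/mol barrier. The blind guess of 4.0 kcal/mol for the barrier ended up 2.7 kcal/mol too high. For the step as a whole, the computation yields a -45.4 kcal/mol reaction energy, between the path's two minima. The start is one located arrangement of the partners, in one conformer, which need not be the lowest. The potential imitates ωB97M-V in def2-TZVPD.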